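A: In `N#Cc1ccc([C@H:6]2[CH:7]=[CH:4][CH2:5][CH:1]=[CH:9]2)cc1>>N#Cc1ccc(-[c:6]2[cH:7][cH:4][cH:5][cH:1][cH:9]2)cc1.[H][H]` one bond has to be made, H6-H5, and two have to be broken, H6-C6 and C5-H5.

B: Where do those two hydrogens sit in the ring?

A: H6 is on C6, the carbon that carries the cyano-bearing ring. H5 is on C5. C6 and C5 are linked through C7 and C4 on one side and through C9 and C1 on the other.

B: And what is left behind?

A: The six carbons stay joined in their ring, which is drawn as an arene in the product and is tied to the cyano-bearing ring by a single bond. The two hydrogens leave as one molecule of dihydrogen.

B: So how would you class it?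

A: As drawn, from left to right, this step is a loss of dihydrogen from a cyclohexa-1,4-diene to an arene.

B: Where do the structures come from?

A: The saddle point and the minima on both sides were optimised at B3LYP-D3(BJ)/def2-SVP. Every other level here is a single point on those geometries.

B: How high is the saddle point, then, and where does the step end? And how far do those numbers differ from level to level?

A: For all that comes next, barriers are counted from the reactant at its lowest located minimum; unless something else is named they are given in electronic energy, in the gas phase, at B3LYP-D3(BJ)/def2-SVP. The step has a barrier of 45.4 kcal/mol in electronic energy above the reactant at its lowest located minimum at B3LYP-D3(BJ)/def2-SVP in the gas phase. Its two sides are set apart by a reaction energy in electronic energy between the separate, relaxed molecules of the two sides at B3LYP-D3(BJ)/def2-SVP in the gas phase that comes to -5.1 kcal/mol.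

B: Keep the functional and change the basis set: what does B3LYP-D3(BJ)/def2-TZVP give?

A: That single point yields a barrier of 45.7 kcal/mol in electronic energy above the reactant at its lowest located minimum at B3LYP-D3(BJ)/def2-TZVP//B3LYP-D3(BJ)/def2-SVP in the gas phase. For the two sides it gives a reaction energy in electronic energy between the separate, relaxed molecules of the two sides at B3LYP-D3(BJ)/def2-TZVP//B3LYP-D3(BJ)/def2-SVP in the gas phase that comes to -6.9 kcal/mol. In electronic energy in the gas phase, the change from B3LYP-D3(BJ)/def2-SVP to B3LYP-D3(BJ)/def2-TZVP//B3LYP-D3(BJ)/def2-SVP moves the barrier, counted from the reactant at its lowest located minimum, by 0.3 kcal/mol, which counts as about the same.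

B: Now keep the basis set and change the functional: what comes out at ωB97X-D/def2-SVP?

A: This single point yields a barrier of 50.4 kcal/mol in electronic energy above the reactant at its lowest located minimum at ωB97X-D/def2-SVP//B3LYP-D3(BJ)/def2-SVP in the gas phase. For the two sides it gives a reaction energy in electronic energy between the separate, relaxed molecules of the two sides at ωB97X-D/def2-SVP//B3LYP-D3(BJ)/def2-SVP in the gas phase that comes to 0.3 kcal/mol. In electronic energy in the gas phase, the change from B3LYP-D3(BJ)/def2-SVP to ωB97X-D/def2-SVP//B3LYP-D3(BJ)/def2-SVP raises the barrier, counted from the reactant at its lowest located minimum, by 5.0 kcal/mol.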